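`CS[C:9](=[S:4])[O:6][c:7]1ccccc1C(C)=O>>CS[C:9]([S:4][c:7]1ccccc1C(C)=O)=[O:6]`

`CS[C:9](=[S:4])[O:6][c:7]1ccccc1-c1ccc(Br)cc1>>CS[C:9]([S:4][c:7]1ccccc1-c1ccc(Br)cc1)=[O:6]`

The two reactions shown share their class: either one, taken from left to right as drawn, is a 1,3 shift of an aryl group from oxygen to sulfur in O-aryl thiono compounds.

The acetyl member and the 4-bromophenyl member differ in one group: the substituent on the benzene ring that carries C7. In the acetyl member it is an acetyl group, joined to the ring through its carbonyl carbon, which also bears a methyl group. In the 4-bromophenyl member it is a second benzene ring, joined through one of its ring carbons, with bromine at the para position of that second ring. On the left-hand side of each reaction, C9 bears a methylsulfanyl group, a double bond to S4 and a single bond to O6, and O6 links C9 to the ring atom C7. The right-hand side of each reaction has one new bond between these atoms, C7-S4, and C7-O6 is lost. O6-C9 rises to a double bond, and C9-S4 drops to a single bond. The varied group stands on the ring carbon next to C7 on both sides of each reaction, and it is attached to none of the atoms C7, O6, S4 and C9. That ring carbon lies two bonds from O6 on the left-hand side and two bonds from S4 on the right-hand side.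

The same structures, optimised at B3LYP-D3(BJ)/def2-SVP, are used for both kinds of energy, and the harmonic frequencies come from that level; two reaction energies within 1.0 kcal/mol of each other are too close to call; otherwise the more negative one is named as the lower; the four reaction energies are computed at B3LYP-D3(BJ)/def2-SVP for the gas phase; a reaction energy is, for both members, the difference between the reactant and the product, each at its lowest located minimum, left-hand side subtracted from right-hand side; a molecule's zero-point-corrected energy takes in, beside the electronic energy, the energy that its harmonic vibrations keep at absolute zero.

In electronic energy, -10.6 kcal/mol is computed as the reaction energy of the acetyl member, -12.8 kcal/mol as that of the 4-bromophenyl member; the 4-bromophenyl member's reaction energy is the lower of the two, by 2.2 kcal/mol.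

The acetyl member's reaction energy in the zero-point-corrected energy amounts to -11.1 kcal/mol, the 4-bromophenyl member's to -13.3 kcal/mol; the difference comes to 2.2 kcal/mol, and the lower value belongs to the 4-bromophenyl member.

The difference, the 4-bromophenyl member's reaction energy less the acetyl member's, is what a formal exchange would cost or give: the 4-bromophenyl member's reaction forwards together with the acetyl member's backwards.

On going from electronic energy to the zero-point-corrected energy the reaction energy of the acetyl member shifts by -0.5 kcal/mol, the one of the 4-bromophenyl member by -0.5 kcal/mol: the difference stays at -2.2 kcal/mol, the same to the tenth.

The count for this class covers 160 pairs built from 145 reactions: one reaction energy shifts by 0.6 kcal/mol and a pair's difference by 0.1 kcal/mol (median sizes); in eight pairs out of ten the difference changes by 0.1 kcal/mol at most; of 60 pairs with a lower member in electronic energy, that member is still the lower in the zero-point-corrected energy in 57, the other one in none, and the call is too close in 3; the pairs counted for the class include this pair.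

Given a further pair from this class, no correction is applied: the difference in electronic energy is taken over in the zero-point-corrected energy, and eight times out of ten that misses by 0.1 kcal/mol or less; of the 60 ranked pairs the ranking survives in 57; single reaction energies are shifted at least twice as much, 0.6 kcal/mol against 0.1 kcal/mol in the median; the counts compare one setting with the other and give no verdict on the harmonic treatment.

In this pair the difference is the same to the tenth at both settings, within the rule's 0.1 kcal/mol; in electronic energy as in the zero-point-corrected energy, the lower reaction energy belongs to the 4-bromophenyl member.

How often such an estimate holds was counted on some computed cases of the class; for further cases it may hold less often.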